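In `C1CC1[N+:7](=[CH2:6])[O-:1].Clc1cccc([C:2]#[N:3])c1>>Clc1cccc([C:2]2=[N:3][CH2:6][N:7](C3CC3)[O:1]2)c1`, the nitrone carries a cyclopropyl ring on N7, and C6 is a methylene end with two hydrogens and no other substituent. O1 is terminal, bonded to N7 alone. In the nitrile, C2 bears a phenyl ring with a chlorine meta to the cyano group, and N3 is terminal, with no substituent. As drawn, from left to right, this step is a 1,3-dipolar cycloaddition of a nitrone to a nitrile.

The nitrone brings a chain of three atoms, C6, N7 and O1, with a formal positive charge on N7 and a formal negative charge on O1. The nitrile brings a unit of two atoms, C2 and N3, joined by a triple bond. The ends of the chain meet the ends of that unit: the methylene carbon C6 pairs with the nitrogen N3, and the oxygen O1 pairs with the carbon C2. So two bonds form, C6-N3 and O1-C2. C6-N7, drawn as a double bond in the nitrone, drops to a single bond. N3-C2, drawn as a triple bond in the nitrile, is a double bond in the product. The cyclopropyl ring and the chlorophenyl ring stay intact as drawn. New in `Clc1cccc([C:2]2=[N:3][CH2:6][N:7](C3CC3)[O:1]2)c1` is a five-membered ring: C2 now bears O1 as well as the chlorophenyl ring, C6 stands between N3 and N7 with its two hydrogens, and N7 and O1 carry no formal charge.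

Gas phase, electronic energies, barriers from the separated molecules; the geometries come from B3LYP-D3(BJ)/def2-SVP. The barrier of this step: 15.8 kcal/mol at B3LYP/def2-SVP; 9.2 kcal/mol at B3LYP-D3(BJ)/def2-SVP; the move, -6.6 kcal/mol. Among the 51 steps of its class computed alike the median move is -6.5 kcal/mol; between -7.0 kcal/mol and -5.6 kcal/mol lie eight of ten: this step lies inside that span. Add the class's median to a barrier at B3LYP/def2-SVP: in eight of ten or more of these steps the sum lay within 0.9 kcal/mol of the barrier at B3LYP-D3(BJ)/def2-SVP; on a next step of the class allow for as much. For this step too the sum came within the allowance: 9.3 kcal/mol, 0.1 kcal/mol from its barrier at B3LYP-D3(BJ)/def2-SVP; taken as it is, the barrier at B3LYP/def2-SVP misses that at B3LYP-D3(BJ)/def2-SVP by 6.6 kcal/mol; this step is one of the 51 steps counted.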